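Notes to self on a forecast-versus-calculation case. What the forecaster could see: the two reactants `C[C:5]#[CH:1]` and `[H]/N=[C:7](\C)[O:9]C`, the single product `[H]/N=[C:7](C)\[CH:1]=[C:5](\C)[O:9]C`, and the list of bonds that change. What it saw nothing of: any energy, length or bond order from the calculation.

Reading the drawn structures myself. C7 is the carbon of the imine group and carries a methyl group and the methoxy oxygen O9. C1 is the terminal alkyne carbon and C5 is the internal one, which bears a methyl group. Between reactants and product, C7-C1 forms, O9-C5 forms and C7-O9 breaks. C5-C1 drops to a double bond. The reacting atoms C7, O9, C5 and C1 form a ring of four atoms at the transition state.

Now the forecast. The forecaster reasoned that a four-centre exchange of this kind has no favourable orbital overlap. It thought that the imine nitrogen could push electron density toward C7, and that the methyl group on C5 could stabilise positive charge there. The forecaster judged that these effects would make the regiochemistry sensible but would leave the orbital mismatch in place, so it expected a high barrier. The forecaster expected the product to profit from conjugation between the imine and the new double bond, and it thought that this would pull the transition state toward the reactant side. It also assumed that the bond changes would be highly synchronous, so the guessed position was central. The forecaster pictured C7-C1 as still long at the transition state, and it expected C7-O9 to be stretched beyond a normal single bond.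

The saddle point and the energies are the RGD1 data set's: electronic energies at B3LYP-D3/TZVP in the gas phase, each side as the set optimised it, each molecule on its own. The set assigned the saddle point to this reaction with a trained classifier and reports no path followed from it at a DFT level. Bond orders (Wiberg, IAO basis) and IAO charges are ours, at B3LYP-D3(BJ)/def2-SVP on the set's geometries.

Geometry comes before energy. For the new carbon-carbon contact the optimised saddle point has a C7-C1 distance of 1.79 Å at the transition state. The forecast of 2.15 Å for C7-C1 is 0.36 Å longer than the calculated value. The bond between C7 and the methoxy oxygen comes next, with a C7-O9 distance of 1.59 Å. On that length: the forecast of 1.95 Å for C7-O9 is 0.36 Å longer than the calculated value. The third side of the ring shows an O9-C5 distance of 1.93 Å.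

Then the bond orders, which say how far each bond has changed. C7-C1 has made 55% of its change in bond order, and O9-C5 has made 35% of its change in bond order. C7-O9 has made 37% of its change in bond order. On average the three forming and breaking bonds stand at 42% of their change in bond order. The alkyne bond itself has a C5-C1 bond order of 2.18, and the set of changes has a synchronicity of 0.85 at the transition state. Where that puts the saddle point: the blind forecast that the transition state would be central holds: the transition state is central.

Energies to finish. The product side comes out with a reaction energy of -28.8 kcal/mol. The way back has a reverse barrier of 90.5 kcal/mol above the product. In the forward direction the calculation gives a barrier of 61.6 kcal/mol above the separate reactants. The blind forecast of 48.0 kcal/mol for the barrier lies 13.6 kcal/mol under the calculated value.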